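A: What lay before the forecaster was the drawn reactant `C/C=C\C(C)=C/C`, the drawn product `CC1=CC(C)C1C`, and the list of bonds that change. It had no geometry of the saddle point and no energy.

B: Then let us read the drawings ourselves. With labels the step is `C/[CH:6]=[CH:7]\[C:3](C)=[CH:1]/C>>C[CH:6]1[CH:7]=[C:3](C)[CH:1]1C`.

A: The chain of four carbons is C6, C7, C3, C1. C1-C6 forms, so a ring of four atoms closes. C3-C1 drops to a single bond. C7-C6 drops to a single bond. C3-C7 rises to a double bond. One methyl group stands on each of C1, C6 and C3.

B: How did the forecaster get from there to a barrier?

A: The forecaster reasoned that the small ring would lie above the open diene in energy, since conjugation would be given up and the ring angles would be squeezed. It reasoned that the barrier should exceed that energy difference. The forecaster argued that twisting the two termini would disturb the overlap in the chain before the new bond could repay it, so that the closure should be costly in itself. The methyl groups on C1 and C6 were expected to add something to the cost, and the one on C3 was expected to matter hardly at all.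

B: And the look of the transition state?

A: The forecaster inferred that a product lying above the reactant should give a late, product-like transition state. The forming bond was therefore expected to be already fairly short.

B: Now the calculation. What do the numbers mean?

A: On the energies: unless something else is named, an energy here is an electronic energy at B3LYP-D3/TZVP in the gas phase, and a barrier is counted from the reactant as the data set optimised it on its own. The energies are the RGD1 data set's own, at B3LYP-D3/TZVP; the set assigned the saddle point to this reaction with a trained classifier and reports no path followed from it at a DFT level; bond orders and charges are ours, at B3LYP-D3(BJ)/def2-SVP on the data set's geometries. For the rest, charges are IAO charges and bond orders are Wiberg bond orders in the IAO basis, at B3LYP-D3(BJ)/def2-SVP on the data set's geometries.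

B: Geometry before energy. Where do the two termini stand?

A: The calculation gives C1-C6 at 2.24 Å at the transition state, and C1-C6 with a bond order of 0.54. On how far that bond has come: C1-C6 stands at 54% of its change in bond order.

B: And the three bonds of the chain?

A: The calculation shows C3-C1 with a bond order of 1.33, C3-C7 with a bond order of 1.53 and C7-C6 with a bond order of 1.36. The termini carry these charges: C1 with a charge of -0.11 e and C6 with a charge of -0.09 e.

B: How high is the saddle point?

A: The calculation gives a barrier of 53.0 kcal/mol in electronic energy at B3LYP-D3/TZVP in the gas phase (above the reactant as the data set optimised it on its own). For the two sides it gives a reaction energy of 9.9 kcal/mol in electronic energy at B3LYP-D3/TZVP in the gas phase (between the molecules of the two sides, each as the data set optimised it on its own). The way back has a 43.1 kcal/mol reverse barrier in electronic energy at B3LYP-D3/TZVP in the gas phase (above the product as the data set optimised it on its own).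

B: Then the verdicts, item by item. The length?

A: On the forming bond, the blind forecast of 2.15 Å for C1-C6 at the transition state came out 0.09 Å too short, which counts as a hit.

B: The position of the transition state?

A: On that, the blind forecast that the transition state would be late does not hold: the transition state is central.

B: And the barrier?

A: On the height, the blind forecast of 43.0 kcal/mol for the barrier in electronic energy at B3LYP-D3/TZVP in the gas phase (above the reactant as the data set optimised it on its own) came out 10.0 kcal/mol too low.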